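Look at the drawing, and start with the groups that sit on or next to the reacting atoms: `CO[C:8]1=[C:1](c2ncco2)[CH2:9][N:2]=[N:5][CH2:4]1>>CO[C:8]([C:1](c1ncco1)=[CH2:9])=[CH2:4].[N:2]#[N:5]`. The step drawn here, read from left to right, is a retro-Diels-Alder loss of dinitrogen from a 3,6-dihydropyridazine to a diene. What do you find on the left? One molecule, `CO[C:8]1=[C:1](c2ncco2)[CH2:9][N:2]=[N:5][CH2:4]1`, a six-membered ring of four carbons and two nitrogens. A methoxy group sits on C8, and an oxazole ring sits on C1, joined through its carbon between nitrogen and oxygen. C8 and C1 share a carbon-carbon double bond, and N2 and N5 share a nitrogen-nitrogen double bond. C9 and C4 are methylene carbons, and each holds one of those nitrogens: C9 is bonded to N2, C4 to N5. And on the right? Two molecules stand there: the open-chain diene `[CH2:4]=[C:8](OC)[C:1](=[CH2:9])c1ncco1` and dinitrogen, `[N:2]#[N:5]`. Which bonds are gone? C9-N2 breaks, and C4-N5 breaks. Is any new pair of atoms joined? No, the new bonds are new multiple bonds between atoms already bonded. C9-C1 rises to a double bond, C8-C4 rises to a double bond, and C1-C8 drops to a single bond. N5-N2 rises to a triple bond. In this class one molecule becomes two; the geometries, the harmonic frequencies and the energies all come from one level, B3LYP-D3(BJ)/def2-SVP in the gas phase; a reaction energy here is the product side's energy less the reactant side's, taken between the separate, relaxed molecules of the two sides; 298.15 K, every species an ideal gas at 1 atm. This step has an electronic reaction energy of -32.0 kcal/mol; in free energy it stands at -47.0 kcal/mol: a correction of -15.0 kcal/mol. One molecule ends as two, so vibration has turned into free motion: the entropy term alone comes to -12.5 kcal/mol; zero-point energy and thermal enthalpy make up the other -2.5 kcal/mol of the correction. Class aside, over 8,144 computed steps in which one molecule becomes two, none larger than 24 non-hydrogen atoms, -15.1 kcal/mol is the median correction, and from -17.1 kcal/mol to -13.3 kcal/mol lie four in five; without a class to go by, the estimate is the electronic reaction energy less 15.1 kcal/mol, give or take 2.0 kcal/mol. The margin is too narrow for some kinds of splitting, though, which take off about 18 kcal/mol. In this one class 345 steps are counted: median correction -14.8 kcal/mol, four fifths of them between -15.4 kcal/mol and -14.1 kcal/mol; the step told here stands inside that range. For a further step of the class: take 14.8 kcal/mol off its electronic reaction energy to obtain the one in free energy; margin 0.7 kcal/mol, that range's farthest reach from its median; the two margins come from how far the corrections scatter; the error of the level itself is in neither. Worked on this step, the rule by the count of molecules gives -47.1 kcal/mol; computed: -47.0 kcal/mol; 0.1 kcal/mol apart, inside the count's margin of 2.0 kcal/mol. With the class known, -32.0 kcal/mol less 14.8 kcal/mol comes to -46.8 kcal/mol, which leaves 0.2 kcal/mol to the computed -47.0 kcal/mol, inside the class's margin of 0.7 kcal/mol; here the coarser rule comes nearer. B3LYP-D3(BJ)/def2-SVP puts this step's electronic reaction energy too high: on the same geometries ωB97M-V/def2-TZVP gives -38.1 kcal/mol.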